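Note to self, the step with its labels: `CC(C)(C)[CH2:2]\[CH:3]=[CH:6]/[CH:7]=[CH:1]\C=C\F>>CC(C)(C)/[CH:2]=[CH:3]/[CH:6]=[CH:7]\[CH2:1]/C=C/F`.

The forecaster reasoned that the chain could coil and let H2 bridge C2 and C1 through a concerted transfer. As drawn, from left to right, this step is a [1,5]-sigmatropic hydrogen shift.

Reading the drawing itself: C2 carries H2 and the tert-butyl group and is joined to C3. C3 and C6 share a double bond, C6 and C7 a single bond, C7 and C1 a double bond, and C1 carries the fluorinated alkene arm. H2-C1 forms and H2-C2 breaks. In the same step C2-C3 rises to a double bond, C6-C7 rises to a double bond, C3-C6 drops to a single bond and C7-C1 drops to a single bond.

For the barrier, the forecaster argued that C1 starts inside a conjugated triene and that some of this delocalization would be lost as C1 becomes saturated. That loss should add a penalty to the barrier of the unsubstituted parent. The forecaster inferred its number from that penalty. The forecaster reasoned next that the product places the tert-butyl group on a trans double bond. That change should bring the step close to thermoneutral and keep the transition state midway along the coordinate. The hydrogen should stand nearly equidistant from the two carbons. The forecaster reasoned that C1 is the more delocalized terminus and that the product is not strongly favoured, so H2-C1 should be a little longer than H2-C2 at the transition state.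

Now the calculation, one item at a time. Unless something else is named, an energy here is an electronic energy at ωB97M-V/def2-TZVP on geometries from B3LYP-D3(BJ)/def2-SVP in the gas phase, and a barrier is counted from the reactant at its lowest located minimum. How high is the climb? The calculation arrives at a 42.8 kcal/mol barrier in electronic energy above the reactant at its lowest located minimum at ωB97M-V/def2-TZVP//B3LYP-D3(BJ)/def2-SVP in the gas phase. The blind forecast of 35.0 kcal/mol for the barrier in electronic energy above the reactant at its lowest located minimum at ωB97M-V/def2-TZVP//B3LYP-D3(BJ)/def2-SVP in the gas phase lies 7.8 kcal/mol under the calculated value.

On to the geometry, starting from the vibration that marks the saddle point, which has a single imaginary frequency of 1542i cm-1. The breaking side shows H2-C2 measuring 1.10 Å at the reactant end of the path, with H2-C2 measuring 1.43 Å at the transition state. The forecast of 1.41 Å for H2-C2 is 0.02 Å shorter than the calculated value and counts as a hit. The forming side shows H2-C1 measuring 1.10 Å at the product end of the path, with H2-C1 measuring 1.47 Å at the transition state. The forecast of 1.44 Å for H2-C1 is 0.03 Å shorter than the calculated value and counts as a hit.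

Next, the electrons. Bond orders are Wiberg bond orders in the IAO basis and charges are IAO charges, at B3LYP-D3(BJ)/def2-SVP. Along the carbon chain the optimised structure has a bond order of 1.39 for C2-C3 at the transition state and a bond order of 1.51 for C6-C7. The other two chain bonds come with a bond order of 1.41 for C3-C6 and a bond order of 1.30 for C7-C1. The hydrogen itself shows a charge of 0.13 e on H2 at the reactant end of the path, then a charge of 0.13 e on H2 at the transition state. The carbon giving it up has a charge of -0.24 e on C2 at the reactant end of the path, then a charge of -0.18 e on C2 at the transition state. The carbon taking it has a charge of -0.14 e on C1 at the reactant end of the path, then a charge of -0.20 e on C1 at the transition state.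

How far have the two bonds to hydrogen come? The structure at the top of the climb has a bond order of 0.43 for H2-C1 and a bond order of 0.46 for H2-C2. H2-C1 stands at 47% of its change in bond order, and H2-C2 stands at 51% of its change in bond order. Looking at the motion across the top, H2-C1 makes up 48% of the stretching of the two forming and breaking bonds in the imaginary mode, and H2-C2 makes up 52% of the stretching of the two forming and breaking bonds in the imaginary mode. Along the path the bonds change in one stage, and along the path H2-C2 and H2-C1 change together. The two forming and breaking bonds have made 49% of their change in bond order on average at the transition state. The blind forecast that the transition state would be central holds: this is a central transition state.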